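The bonds come first. In `C[O:3][C:1][CH2:9]C1CCC1>>C[O:3]/[CH:1]=[CH:9]\C1CCC1`, H9-C1 has to form and H9-C9 has to break. C9-C1 rises to a double bond. As drawn, from left to right, this step is a 1,2-shift of hydrogen in a singlet carbene. So H9 moves from C9 over to C1. The four-membered ring stays intact as drawn. The methoxy group stays in place too, with O3 on C1.

I have two questions. How high is the barrier of this move? And which number do I call the barrier, when one saddle point can be quoted in several ways? I need a fixed starting convention before I can answer either one. What follows is electronic energy at ωB97M-V/def2-TZVP on geometries from B3LYP-D3(BJ)/def2-SVP in the gas phase wherever nothing else is named, with each barrier counted from the reactant at its lowest located minimum.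

So I begin with the bare number. The step has a barrier of 21.9 kcal/mol in electronic energy above the reactant at its lowest located minimum at ωB97M-V/def2-TZVP//B3LYP-D3(BJ)/def2-SVP in the gas phase. I write that down and go on, one kind of energy at a time.

What does zero-point energy do? The step shows a barrier of 19.7 kcal/mol in electronic energy with zero-point energy above the reactant at its lowest located minimum at ωB97M-V/def2-TZVP//B3LYP-D3(BJ)/def2-SVP in the gas phase. Going from electronic energy to electronic energy with zero-point energy at B3LYP-D3(BJ)/def2-SVP in the gas phase lowers the barrier, counted from the reactant at its lowest located minimum, by 2.2 kcal/mol.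

What does enthalpy do? I note a barrier of 19.6 kcal/mol in enthalpy above the reactant at its lowest located minimum at ωB97M-V/def2-TZVP//B3LYP-D3(BJ)/def2-SVP in the gas phase. Going from electronic energy to enthalpy at B3LYP-D3(BJ)/def2-SVP in the gas phase lowers the barrier, counted from the reactant at its lowest located minimum, by 2.3 kcal/mol.

The quantity that enters the rate constant of a step is the climb from the reactant to the saddle point, with heat and the motions of the molecule counted in. With harmonic modes, I get a barrier of 19.3 kcal/mol in free energy (harmonic, 1 atm) above the reactant at its lowest located minimum at ωB97M-V/def2-TZVP//B3LYP-D3(BJ)/def2-SVP in the gas phase. Going from electronic energy to free energy (harmonic, 1 atm) at B3LYP-D3(BJ)/def2-SVP in the gas phase lowers the barrier, counted from the reactant at its lowest located minimum, by 2.6 kcal/mol.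

Does the treatment of low modes move that? I note a barrier of 19.6 kcal/mol in free energy (low modes after Grimme, 1 atm) above the reactant at its lowest located minimum at ωB97M-V/def2-TZVP//B3LYP-D3(BJ)/def2-SVP in the gas phase. Going from electronic energy to free energy (low modes after Grimme, 1 atm) at B3LYP-D3(BJ)/def2-SVP in the gas phase lowers the barrier, counted from the reactant at its lowest located minimum, by 2.3 kcal/mol.

Does the standard state move it? With harmonic modes the step has a barrier of 19.3 kcal/mol in free energy (harmonic, 1 M) above the reactant at its lowest located minimum at ωB97M-V/def2-TZVP//B3LYP-D3(BJ)/def2-SVP in the gas phase. With the low modes treated separately it has a barrier of 19.6 kcal/mol in free energy (low modes after Grimme, 1 M) above the reactant at its lowest located minimum at ωB97M-V/def2-TZVP//B3LYP-D3(BJ)/def2-SVP in the gas phase.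

That finishes the kinds of energy. I keep the geometries. What do the other methods say? On the geometries optimised at B3LYP-D3(BJ)/def2-SVP, the saddle point's and those of the minima on both sides, the barrier in electronic energy above the reactant at its lowest located minimum in the gas phase comes to 20.9 kcal/mol at B3LYP-D3(BJ)/def2-SVP, 21.1 kcal/mol at M06-2X/def2-TZVP, 21.1 kcal/mol at ωB97X-D/def2-SVP and 21.9 kcal/mol at ωB97M-V/def2-TZVP. I compare two of them with the starting point of the geometries. Going from B3LYP-D3(BJ)/def2-SVP to M06-2X/def2-TZVP//B3LYP-D3(BJ)/def2-SVP, in electronic energy in the gas phase, moves the barrier, counted from the reactant at its lowest located minimum, by 0.2 kcal/mol, which counts as about the same. Going from B3LYP-D3(BJ)/def2-SVP to ωB97X-D/def2-SVP//B3LYP-D3(BJ)/def2-SVP, in electronic energy in the gas phase, moves the barrier, counted from the reactant at its lowest located minimum, by 0.2 kcal/mol, which counts as about the same.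

One question remains: where does the step lead? The step has a reaction energy in electronic energy between the minima at the two ends of the path at ωB97M-V/def2-TZVP//B3LYP-D3(BJ)/def2-SVP in the gas phase that comes to -38.9 kcal/mol. The step also has a reaction energy in electronic energy between the minima at the two ends of the path at B3LYP-D3(BJ)/def2-SVP in the gas phase that comes to -42.5 kcal/mol.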